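The forecaster could see the drawn structures, the list of changing bonds, the level and the medium; it saw no number of the calculation. The reactant `C[CH:8](C)[CH2:1][NH:5][CH:9](N)[OH:7]` carries a hydroxyl group and an amino group on C9, which is bonded through N5 to the methylene carbon C1, and C1 is bonded to C8, the carbon that bears two methyl groups. On the product side stand three molecules: `N[CH:9]=[O:7]`, `C[CH2:8]C` and `[CH2:1]=[NH:5]`. Between the two pictures C8-H7 forms, while O7-H7 breaks, C9-N5 breaks and C8-C1 breaks. In the drawn structures C9-O7 rises to a double bond and C1-N5 rises to a double bond. The six reacting atoms H7, O7, C9, N5, C1 and C8 form a ring at the transition state.

The forecaster reasoned that a saturated secondary carbon is a poor acceptor for hydrogen, and it reasoned that the transfer of hydrogen to that carbon and the loss of the carbon-carbon single bond should be the costly parts. The forecaster argued that strong single bonds would be given up for one new bond to hydrogen and two pi bonds, one of which it judged to be weak. The forecaster pictured a poorly organised ring with three bonds dissolving at once, and it expected a barrier above the usual range of cyclic fragmentations. For the geometry, the forecaster expected the carbon-carbon bond to be stretched a long distance at the saddle point. The new bond from carbon to hydrogen should still be long there, in the forecaster's view. From this and from the weak pi bond the forecaster concluded that the structure would look like the products, a late transition state.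

The geometry comes next. At the saddle point the calculation gives C8-H7 at 1.32 Å and O7-H7 at 1.34 Å and C9-N5 at 1.57 Å and C8-C1 at 2.31 Å at the transition state. For what follows, bond orders are Wiberg bond orders in the IAO basis and charges are IAO charges, at B3LYP-D3(BJ)/def2-SVP on the data set's geometries. On how much of its change each of the four bonds has made: C8-H7 has made 50% of its change in bond order at the transition state, and O7-H7 has made 60% of its change in bond order. For the two heavy-atom bonds, C8-C1 has made 69% of its change in bond order, and C9-N5 has made 25% of its change in bond order. The calculation also finds that at the transition state, C9-N5 is less advanced than C8-C1. As an overall measure, on average the four forming and breaking bonds stand at 51% of their change in bond order at the transition state, and the calculation gives a synchronicity of 0.82 at the transition state. For the remaining two bonds of the ring the calculation gives a C9-O7 bond order of 1.18 at the transition state and a C1-N5 bond order of 1.50.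

The energies need a convention: barriers are counted from the reactant as the data set optimised it on its own; unless something else is named they are given in electronic energy, in the gas phase, at B3LYP-D3/TZVP. Bond orders and charges are ours, at B3LYP-D3(BJ)/def2-SVP on the geometries of the RGD1 data set; the energies are that set's own, at B3LYP-D3/TZVP; the set assigned the saddle point to this reaction with a trained classifier, and it reports no path followed from it at a DFT level. For the fragmentation the calculation gives a barrier of 69.1 kcal/mol in electronic energy at B3LYP-D3/TZVP in the gas phase (above the reactant as the data set optimised it on its own). Between the two sides it gives a reaction energy of 16.5 kcal/mol in electronic energy at B3LYP-D3/TZVP in the gas phase (between the molecules of the two sides, each as the data set optimised it on its own). For the way back, the calculation gives a reverse barrier of 52.6 kcal/mol in electronic energy at B3LYP-D3/TZVP in the gas phase (above the separate products, each as the data set optimised it on its own).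

The verdicts are taken item by item. On the barrier: the blind forecast of 62.0 kcal/mol for the barrier in electronic energy at B3LYP-D3/TZVP in the gas phase (above the reactant as the data set optimised it on its own) came out 7.1 kcal/mol too low. On the new bond to hydrogen: the blind forecast of 1.45 Å for C8-H7 at the transition state came out 0.13 Å too long, which counts as a hit. On the carbon-carbon bond: the forecast of 2.15 Å for C8-C1 came out 0.16 Å too short. On the position of the saddle point: the blind forecast that the transition state would be late does not hold: this is a central transition state.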